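How do these two molecules end up as one ring, and which of the new bonds comes first?

Good question, and we can take it slowly. We start at the reactant end, where every bond stands as the two molecules draw it, and the whole change reads `F[C:6](=[CH2:4])[CH:8]=[O:1].C/[CH:9]=[CH:2]\c1cc(F)cc(F)c1>>C[C@H:9]1[CH2:4][C:6](F)=[CH:8][O:1][C@H:2]1c1cc(F)cc(F)c1`. One partner, `F[C:6](=[CH2:4])[CH:8]=[O:1]`, is a short chain of four heavy atoms with a fluorine on it. The methylene carbon C4 is double-bonded to C6, C6 carries the fluorine and is single-bonded to C8, and C8 carries one hydrogen and is double-bonded to O1. The other partner, `C/[CH:9]=[CH:2]\c1cc(F)cc(F)c1`, has a double bond between C9 and C2. C9 carries a methyl group, and C2 carries a benzene ring with two fluorines on it.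

The step drawn here, read from left to right, is a hetero-Diels-Alder reaction of a heterodiene with an alkene.

One convention comes ahead of any talk of bonds: by bond order is meant the Wiberg bond order in the IAO basis.

Now read across the arrow. Two bonds form, C4-C9 and O1-C2. C6-C8 rises to a double bond, while C4-C6, C8-O1 and C9-C2 each drop to a single bond. The drawn product contains a ring of six atoms. Around it run O1, C2, C9, C4, C6 and C8, and the fluorine stays on C6, the methyl group on C9 and the benzene ring on C2. The transition state in this calculation is endo, with methyl as the reference group.

Energies come in next, and they need a convention too: unless something else is named, an energy here is an electronic energy at B3LYP-D3(BJ)/def2-SVP in the gas phase and a barrier is counted from the complex of the two partners.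

The atoms to watch are C4 and C9, and then O1 and C2. The point at 4% of the stretch of the path in which the bonds change has an electronic energy at B3LYP-D3(BJ)/def2-SVP in the gas phase of 11.1 kcal/mol above the complex of the two partners, with 2.47 Å for C4-C9 (bond order 0.09), 2.67 Å for O1-C2 (0.03).

Where does the transition state lie? 37% of the stretch of the path in which the bonds change lies before the transition state.

How high is the pass there? The calculation arrives at a barrier that comes to 23.3 kcal/mol above the complex of the two partners, in electronic energy at B3LYP-D3(BJ)/def2-SVP in the gas phase, and beside it stands a barrier that comes to 31.1 kcal/mol above the complex of the two partners, in electronic energy at ωB97M-V/def2-TZVP//B3LYP-D3(BJ)/def2-SVP in the gas phase.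

How far have the forming bonds come at that saddle point? The two forming bonds have made 38% of their change in bond order at the transition state, on average: by that measure (under 40% early, over 60% late) it is early; where it lies on the way, in per cent of the stretch, is another measure.

Do C4-C9 and O1-C2 change together or one after the other? Along the path O1-C2 lags behind C4-C9. In numbers, C4-C9 reaches half of its change at 33% of the stretch of the path in which the bonds change, and O1-C2 reaches half of its change at 67% of that stretch. The path has a single stage.

Now return to the same two pairs of atoms, C4 with C9 and O1 with C2. The point at 98% of the stretch of the path in which the bonds change has an electronic energy at B3LYP-D3(BJ)/def2-SVP in the gas phase of 0.2 kcal/mol below the complex of the two partners, with 1.55 Å for C4-C9 (bond order 0.96), 1.57 Å for O1-C2 (0.84).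

From the point at 98% of that stretch the energy has 22.2 kcal/mol yet to fall to the minimum at the product end of the path. The step comes with a -22.4 kcal/mol reaction energy between the minima at the two ends of the path, in electronic energy at B3LYP-D3(BJ)/def2-SVP in the gas phase.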